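How high is the barrier you must cross in this step? Hold that question for a moment and begin with the drawing: `[Rh+2:3]<-1<-2<-3<-4(<-[c]5(C)[c]1([c]2(C)[c-]3(C)[c]45C)C)([O:2]C(C)=[O:6])<-[n:4]1ccccc1-c1ccc2c(=O)c(C(N)=O)cn(c2[cH:5]1)CC>>[Rh+2:3]<-1<-2<-3<-4<-5(<-[c-]6(C)[c]1(C)[c]2(C)[c]3(C)[c]64C)([c:5]1c(-c2[n:4]5cccc2)ccc2c1n(cc(C(=O)N)c2=O)CC)<-[O:2]=C(C)[OH:6]`

The step is a metalation of an aromatic carbon by rhodium, with the proton passed to a bound carboxylate. Before you read the atoms, learn the notation. Arrows mark atoms through which ligands lend electrons to the metal, and neighbouring carbons with arrows are held side-on as one unit. The coordinates and energies were produced by OrbMol v2, a neural network potential.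

Start at the metal and walk outward. What sits on it? The ligands on Rh3 at the start include pentamethylcyclopentadienyl and acetate. N4, the nitrogen of a pyridine ring, holds Rh3 as well. The carbon beside N4 carries a benzene ring, and that benzene ring is fused to a second ring bearing a ketone, a primary amide and, on its ring nitrogen, an ethyl group. C5 belongs to the benzene ring, bonded to the carbon that bears the pyridine ring, and it holds H5.

Which atoms move? By the drawing, Rh3-C5 and H5-O6 form, and C5-H5 breaks. O2 holds Rh3, and O6 is the other oxygen of the same acetate. The end form has acetic acid on Rh3 through O2, and a new ring runs through Rh3, N4 and C5.

What does the drawing leave open? The drawing omits it, but at the start C5 is in contact with Rh3. And the charge? The system is a cation with one charge, treated without a counterion.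

Now take the three points in turn, and keep your eye on the atoms that change partners. Rh3-C5 goes from 2.50 Å in the first minimum to 2.25 Å at the transition state and to 2.10 Å in the second minimum. C5-H5 passes from 1.09 Å in the first minimum to 1.37 Å in the transition structure. At the transition state H5-O6 is 1.27 Å, in the second minimum 0.99 Å. What path does the proton take between the two heavy atoms? The angle C5-H5-O6 is 172° in the transition state. How do the other atoms sit around C5? The angle N4-Rh3-C5 passes from 77° at the transition state to 79° in the second minimum, and the angle O2-Rh3-C5 is 97° in the transition state. What do the two donor atoms on the metal do meanwhile? Rh3-N4 measures 2.10 Å in the transition state, against 2.11 Å in the first minimum and 2.08 Å in the second minimum. Rh3-O2 reads 2.12 Å in the transition state, against 2.07 Å in the first minimum and 2.19 Å in the second minimum.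

Now you can turn to the energies. OrbMol v2 imitates ωB97M-V/def2-TZVPD; a small network trained at this level on similar steps corrected the electronic energies. Zero-point energy is not part of the electronic energies, while a hydrogen moves in this step. The measure is gas-phase electronic energy, from the starting form. How high, then, is the barrier? You face a climb of 10.5 kcal/mol to the saddle point. One starting conformer lies behind the barrier. And where does the step end? The second minimum sits 2.1 kcal/mol above the first. Opening the carboxylate chelate comes before this step and is not in the barrier. The remaining steps of the cycle were left out.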